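`C1OC[CH2:5][N:7]([C:6](/[C:1](=C/c2ncnc(CCc3ccccc3)c2)[OH:2])=[O:4])[CH2:3]1`

The rings come first: a benzene ring hangs by a saturated carbon chain from a pyrimidine ring, and the pyrimidine carries an enol that leads on to a morpholine ring. Follow that link and you meet the enol carbon C1, which bears the hydroxyl O2 and is bonded to the carbonyl carbon C6; C6 holds the oxygen O4 and is bonded to the morpholine nitrogen N7. Here is the drawing: `C1OC[CH2:5][N:7]([C:6](/[C:1](=C/c2ncnc(CCc3ccccc3)c2)[OH:2])=[O:4])[CH2:3]1`. What moves? The moving part is the bond C6-N7, with the morpholine ring carried about it. The step is a rotation around the bond from carbon to nitrogen in a tertiary amide. Where do the numbers come from? Behind both geometries and energies stands a neural network potential named OrbMol v2. How can you tell the ends apart when they are drawn alike? Watch the ring carbons bonded to N7. The side of O4 is held by C5 before the turn and by C3 after the turn. C5 and C3 are alike in the drawing, so any gap between the ends comes from the shape of the rest.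

A forecaster studied this drawing and reasoned from it. The forecaster judged that the ether oxygen of the ring withdrew a little electron density, leaving N7 a weaker donor than the nitrogen of a plain dialkyl amide, and took that as a reason for a somewhat lower barrier. The enol carbon C1 seemed to compete for conjugation with the carbonyl and to clash with the ring methylene on its side, which suggested an amide already somewhat twisted at the minimum, as in aryl amides. Against that stood the hydroxyl O2, whose hydrogen bond to O4 was thought to favour the planar form and to weaken at the transition state, with part of the loss perhaps recovered if the hydrogen turned toward the nitrogen lone pair there. With C3 and C5 equivalent, the ends were taken to be nearly equal in energy, and the barrier was placed somewhat below that of a plain dialkyl amide in the gas phase. At the transition state, the forecaster reasoned, N7 would lose its resonance with the carbonyl and pyramidalise, taking C6-N7 toward a single bond.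

Now for the calculation. The potential mimics ωB97M-V/def2-TZVPD. Here are its energies. The scale is gas-phase electronic energy, from the starting minimum, if nothing else is said. The calculation gives you a 15.4 kcal/mol barrier in electronic energy. A single starting conformer underlies the barrier. Add the thermal terms and you reach a barrier of 15.3 kcal/mol in free energy at 298 K, Grimme's treatment of low modes. Only one of the two paths over the top was followed. What about the ends? End minus start is -0.1 kcal/mol in electronic energy, too little to call one the lower. In free energy at 298 K the end lies at 0.0 kcal/mol against the start. How did the forecast fare on height? The guess of 13.5 kcal/mol for the barrier in electronic energy lay 1.9 kcal/mol too low.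

And the bond itself? C6-N7 runs from 1.36 Å through 1.43 Å in the transition state to 1.36 Å. On the axis at the transition state the forecaster offered 1.45 Å, which is 0.02 Å too long. Does N7 keep its shape? The sum of the three bond angles at N7 goes from 358° before the turn to about 330° at the saddle point and to 357° after the turn. Where does the ring go? The torsion angle O4-C6-N7-C3 is about 160° before the turn, 62° at the saddle point and about 0° after the turn. At the saddle point the dihedral angle O4-C6-N7-C5 comes to -61°; it is about 0° before the turn and about -160° after the turn. At the transition state C5 and C3 straddle the carbonyl plane and lean toward O4. What happens next door? C6-C1 stays at 1.51 Å throughout. C6-C1 turns as well on the way. At the saddle point the departure from flat about C6-C1 comes to about 0°; it is about 50° before the turn and about 45° after the turn.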